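Question: for the step `C[C:5](C)=[N+:3]=[N-:4].FC(F)[C:6]#[CH:8]>>C[C:5]1(C)[N:3]=[N:4][C:6](C(F)F)=[CH:8]1`, how high is the barrier, how long are the two forming bonds at the transition state, and what does that transition state look like?

On seeing the structures the forecaster reasoned that the diazo compound would attack as a nucleophile through its carbon end. The step drawn here, read from left to right, is a 1,3-dipolar cycloaddition of a diazo compound to an alkyne. Partner A is `C[C:5](C)=[N+:3]=[N-:4]`, which bears N3, N4 and C5, and partner B is `[CH:8]#[C:6]C(F)F`, which bears C6 and C8.

As drawn, C5 carries two methyl groups and is bonded to N3, and N3 is bonded to the terminal N4. C6 carries the difluoromethyl group and is triply bonded to C8, which carries the hydrogen. Two bonds form, C5-C8 and N4-C6, and they close a ring of five atoms. C5-N3 drops to a single bond. C8-C6 is triple on the left of the drawing and double on the right. In the product C5 stands in the ring with both methyl groups, N3 and N4 sit next to each other, and C6 keeps the difluoromethyl group.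

The forecaster reasoned that the difluoromethyl group should pull on the alkyne inductively and make C8 the more electrophilic carbon. The forecaster expected C5-C8 to be the shorter of the two forming bonds at the transition state and N4-C6 the longer one. The forecaster pictured an asynchronous transition state on these structures. The forecaster reasoned that the methyl groups on C5 should raise the highest occupied orbital of the dipole, and that C5 should resist becoming tetrahedral. The forecaster judged that the difluoromethyl group would lower the accepting orbital of the alkyne less than a carbonyl group would. The forecaster expected a barrier below that of a plain alkyne, and it reasoned that an alkyne would lack the favourable geometry of an alkene. The forecaster concluded that a strongly exothermic step should have an early transition state, with long forming bonds and an alkyne only slightly bent.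

In the computed saddle point the reacting atoms form a ring of five atoms. That structure has a C5-C8 distance of 2.24 Å at the transition state; the forecast of 2.25 Å for C5-C8 came out 0.01 Å too long, which counts as a hit. The other contact shows an N4-C6 distance of 2.41 Å. The forecast of 2.55 Å for N4-C6 came out 0.14 Å too long, which counts as a hit. For scale, the optimised product has a C5-C8 distance of 1.50 Å at the product end of the path and an N4-C6 distance of 1.43 Å.

By bond order is meant the Wiberg bond order in the IAO basis, by charge the IAO charge, at B3LYP-D3(BJ)/def2-SVP. The forming bonds appear with C5-C8 with a bond order of 0.28 at the transition state and N4-C6 with a bond order of 0.20. Of the bonds already present in the partners, the saddle point shows C5-N3 with a bond order of 1.29, C8-C6 with a bond order of 2.59 and N3-N4 with a bond order of 2.30. C5-C8 stands at 28% of its change in bond order, and N4-C6 stands at 19% of its change in bond order. On average the two forming bonds stand at 23% of their change in bond order, with a synchronicity of 0.80 at the transition state. What of the transition state as a whole? The blind forecast that the transition state would be early holds: this is an early transition state.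

Turning to the frontier orbitals, the gap from the HOMO of partner A to the LUMO of partner B at B3LYP-D3(BJ)/def2-SVP, 5.3 eV, is smaller than the gap from the HOMO of partner B to the LUMO of partner A at B3LYP-D3(BJ)/def2-SVP, 7.4 eV.

Energies come next. What follows is electronic energy at ωB97M-V/def2-TZVP on geometries from B3LYP-D3(BJ)/def2-SVP in the gas phase, with each barrier counted from the complex of the two partners, wherever nothing else is named. Across the whole step the calculation gives a -59.4 kcal/mol reaction energy at ωB97M-V/def2-TZVP//B3LYP-D3(BJ)/def2-SVP in the gas phase, in electronic energy, between the minima at the two ends of the path. At the saddle point the energy spent on distortion divides between the partners: the electronic distortion energy of partner B at B3LYP-D3(BJ)/def2-SVP in the gas phase, 7.7 kcal/mol, is smaller than that of partner A, 12.9 kcal/mol. Opposite this stands an electronic interaction energy of -15.1 kcal/mol between the two distorted partners at the transition state at B3LYP-D3(BJ)/def2-SVP in the gas phase.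

The height of the barrier remains. On the geometries optimised at B3LYP-D3(BJ)/def2-SVP, the saddle point's and those of the minima on both sides, the barrier in electronic energy above the complex of the two partners in the gas phase comes to 12.0 kcal/mol at B3LYP-D3(BJ)/def2-SVP, 10.9 kcal/mol at B3LYP-D3(BJ)/6-31G(d), 10.1 kcal/mol at PBE0-D3(BJ)/def2-TZVP, 14.0 kcal/mol at ωB97X-D/def2-SVP and 12.4 kcal/mol at ωB97M-V/def2-TZVP. The blind forecast of 13.0 kcal/mol for the barrier in electronic energy above the complex of the two partners at ωB97M-V/def2-TZVP//B3LYP-D3(BJ)/def2-SVP in the gas phase came out 0.6 kcal/mol too high, which counts as a hit.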